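Which bonds have to be made and broken in `C[CH2:8][CH:9](O)[NH:3][N:4]=O>>[H]/[N:3]=[CH:9]/O.C[CH2:8][N:4]=O`? C8-N4 is the one new bond, and it forms in this step. C9-C8 and N3-N4 are the two bonds that break, and C9-N3 rises to a double bond. Steps of two public data sets, computed anew, with the same pattern of forming, breaking and order-changing bonds between the same elements make up its class.

What is the reactant, atom by atom? `C[CH2:8][CH:9](O)[NH:3][N:4]=O` is an open-chain molecule with no ring and no formal charge. C8 is a methylene carbon that carries a methyl group and is bonded to C9. C9 carries one hydrogen and a hydroxyl group, and it is bonded to N3 by a single bond. N3 carries one hydrogen and is joined to N4 by a single bond. N4 carries a double bond to oxygen, which makes the end of the chain a nitroso group.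

Which atoms take part, and which groups stand by? C8, C9, N3 and N4 are the reacting atoms. The methyl group on C8, the hydrogen and the hydroxyl group on C9, the hydrogen on N3 and the oxygen on N4 keep their bonds throughout. At the saddle point the four reacting atoms form a ring of four atoms.

What comes out at the other end? One molecule gives two, neither with a ring or a formal charge. `[H]/[N:3]=[CH:9]/O` has the new carbon-nitrogen double bond, with C9 bearing its hydrogen and hydroxyl group and N3 bearing its hydrogen. `C[CH2:8][N:4]=O` has the ethyl group on N4, which bears it in place of N3.

On geometries from B3LYP-D3(BJ)/def2-SVP throughout: electronic energies in the gas phase, with barriers from the minimum at the reactant end of the path. This step's barrier reads 72.3 kcal/mol at B3LYP/def2-SVP and 71.4 kcal/mol at B3LYP-D3(BJ)/def2-SVP, a move by -0.9 kcal/mol. The 48 steps of its class computed alike show -0.7 kcal/mol in the median for that change, eight of ten between -1.4 kcal/mol and 0.0 kcal/mol: this step lies inside that span. For a next step of this class computed alike: add the class's median to the barrier at B3LYP/def2-SVP and allow for 0.7 kcal/mol: in eight of ten or more of these steps the sum lay that near the barrier at B3LYP-D3(BJ)/def2-SVP. On this step itself 72.3 kcal/mol with the median added gives 71.6 kcal/mol, 0.2 kcal/mol from the 71.4 kcal/mol at B3LYP-D3(BJ)/def2-SVP: within that allowance; without the median added the miss is 0.9 kcal/mol; this step is itself among the 48 steps counted.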